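I begin with what is drawn: `CCCCCSc1sc(-c2[c:1](c(nn2C)CC)[Cl:7])nn1.[c:8]1([O-:3])ccc(cc1)F>>C(C)c1[c:1]([O:3][c:8]2ccc(cc2)F)c(n(n1)C)-c1sc(SCCCCC)nn1.[Cl-:7]`. As drawn, the step is an attack by an anionic nucleophile at a halogen-bearing aromatic carbon. The forecaster thought that C1 would be a poor electrophile on its own. It reasoned that this position of the pyrazole would normally be the electron-rich site.

I check what C1 carries. It bears chlorine, and it is bonded to the ring carbon with the ethyl group and to the ring carbon with the thiadiazole ring. The other partner carries its negative charge on O3. On the product side, C1-O3 forms and C1-Cl7 breaks. That much I can commit to from the drawing.

Back to the forecaster's reasoning. The forecaster argued that the neighbouring thiadiazole ring would have to supply the activation. It reasoned that addition at C1 would push negative charge onto the adjacent ring carbon. It expected the electron-poor thiadiazole to absorb that charge. The forecaster judged that the phenoxide would be only moderately aggressive. It thought that chloride would be a good leaving group. The forecaster assumed that an addition adduct would gain only modest stabilisation. It judged that the ring would not be strongly activated. It expected considerable charge to build on the ring before chloride departs. The forecaster reasoned that this would raise the barrier. It pictured C1-O3 as substantially bonded at the saddle point. It pictured C1-Cl7 as clearly stretched there.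

Now I turn to the calculation. A neural network potential named OrbMol v2 supplied both energies and geometries. Counting starts at the complex of both partners, in gas-phase free energy (1 atm, 298 K, low modes after Grimme).

How high is the climb? The calculation finds a 31.6 kcal/mol barrier, and the blind guess of 25.0 kcal/mol for the barrier ended up 6.6 kcal/mol too low. For the whole step I note a -20.8 kcal/mol reaction energy from start to end of the path, where the products remain together as one complex. The start is one located arrangement of the partners, in one conformer, which need not be the lowest.

Next comes the geometry. GFN2-xTB gave charges and Wiberg bond orders.

I take the forming bond. The saddle point shows C1-O3 at 1.73 Å at the saddle point, and the forecast of 1.79 Å for C1-O3 came out 0.06 Å too long. Its bond order comes out as a C1-O3 bond order of 0.55. On the far side of the saddle point, the product has a C1-O3 length of 1.37 Å in the path's last minimum.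

O3 has a second bond to look at, the one to the fluorinated ring. The saddle point gives a C8-O3 bond order of 1.17 at the saddle point.

Then the two reactants. The 4-fluorophenoxide has given up electron density at the saddle point. The substrate has taken up electron density at the saddle point.

One bond remains, the breaking one. The reactant has C1-Cl7 at 1.72 Å at the path's start. The saddle point has a C1-Cl7 bond order of 0.85 in the transition structure. The same structure has a C1-Cl7 distance of 1.83 Å at the transition state, and the guess of 2.12 Å for C1-Cl7 came out 0.29 Å too long. The potential was trained to match ωB97M-V with def2-TZVPD. To match DFT on like steps, the energy of the saddle point was lowered by three tenths of a kcal/mol.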